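`c1[nH]c[c:7]([O:5][CH3:4])[n:1]1`

The groups at the reacting atoms can be read straight from the drawing, where a methoxy group sits on the ring carbon C7 and the ring nitrogen N1 stands next to that carbon: `c1[nH]c[c:7]([O:5][CH3:4])[n:1]1>>c1[nH]c[c:7]([O-:5])[n+:1]1[CH3:4]`. A carbon-nitrogen bond forms and a carbon-oxygen bond breaks: this step and the other members of its class, steps that start from one molecule, taken from two public data sets and computed anew, share this pattern of bonds. In the steps of one class the same bonds change and the same ones share an atom; the members have at most 10 non-hydrogen atoms.

The starting molecule, `[CH3:4][O:5][c:7]1c[nH]c[n:1]1`, is an imidazole: a five-membered ring of two nitrogens and three carbons. One nitrogen carries a hydrogen, while N1 has only its two ring neighbours. C7 has three neighbours: N1, a ring carbon that carries one hydrogen, and O5. O5 links C7 to the methyl carbon C4, which carries three hydrogens and has O5 as its one other neighbour. N1 and O5 share C7 as their neighbour. In this step the methyl group changes its place within one molecule: C4-O5 breaks and C4-N1 forms, and C4 is the atom that these two bonds share. At the saddle point the four atoms C4, O5, C7 and N1 form a ring. In the product, `[CH3:4][n+:1]1c[nH]c[c:7]1[O-:5]`, the new bond C4-N1 gives N1 a methyl group and a formal positive charge, and O5, now bound to C7 alone, bears a formal negative charge.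

B3LYP-D3(BJ)/def2-SVP, gas phase, for energies, geometries and harmonic frequencies alike; in this class one molecule passes through the saddle point, and both barriers count from the minimum at the reactant end of the path. To the electronic barrier is added the change in zero-point energy, the energy that a molecule's vibrations keep even at absolute zero. This step's barrier goes from 67.7 kcal/mol in electronic energy to 65.1 kcal/mol with zero-point energy: by -2.6 kcal/mol. Four in five of 111 counted steps of the class show a correction from -2.2 kcal/mol to -1.4 kcal/mol, median -1.9 kcal/mol; this step's correction lies under that range. An estimate for a further step of the class: its electronic barrier with 1.9 kcal/mol taken off, give or take 0.5 kcal/mol; at least four counted steps in five bear that out. Here: 65.8 kcal/mol with the median correction, 65.1 kcal/mol by the calculation: 0.7 kcal/mol apart, outside the margin.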